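Look at the bonds first. In `CC(C)(C)[C:4](=[O:7])[N-:8][N+:6]#[C:5]c1ccc(F)cc1>>CC(C)(C)[c:4]1[o:7][c:5](-c2ccc(F)cc2)[n:6][n:8]1` you have one bond to make, C5-O7, and as drawn no bond breaks. What else changes in the drawing? C4-O7 drops to a single bond, N8-C4 rises to a double bond, and C5-N6 drops from a triple to a double bond. Now count the atoms of the new ring: C4, O7, C5, N6 and N8, five in all. The negative charge on N8 and the positive charge on N6 belong to the reactant, and the product is drawn neutral. As drawn, from left to right, this step is a ring closure of an N-acyl nitrile imine to a 1,3,4-oxadiazole.

You have one saddle point between two minima, and all three structures were optimised at B3LYP-D3(BJ)/def2-SVP. Every other level here is a single point on those same geometries. Two questions stay open. How high is the barrier to closing C5-O7? And how far does that number differ from one level to the next? What follows is electronic energy at B3LYP-D3(BJ)/def2-SVP in the gas phase, with each barrier counted from the reactant at its lowest located minimum, wherever nothing else is named.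

You get the shifts before the barriers themselves. What does B3LYP/6-31G(d) do? Set against B3LYP-D3(BJ)/def2-SVP, B3LYP/6-31G(d)//B3LYP-D3(BJ)/def2-SVP moves the barrier, counted from the reactant at its lowest located minimum, by 0.9 kcal/mol: the two values count as about the same; both barriers are in electronic energy in the gas phase. Next comes B3LYP/def2-SVP: set against B3LYP-D3(BJ)/def2-SVP, B3LYP/def2-SVP//B3LYP-D3(BJ)/def2-SVP raises the barrier, counted from the reactant at its lowest located minimum, by 1.2 kcal/mol; both barriers are in electronic energy in the gas phase. What happens at M06-2X/def2-TZVP? Set against B3LYP-D3(BJ)/def2-SVP, M06-2X/def2-TZVP//B3LYP-D3(BJ)/def2-SVP raises the barrier, counted from the reactant at its lowest located minimum, by 1.9 kcal/mol; both barriers are in electronic energy in the gas phase. And at PBE0-D3(BJ)/def2-SVP? Set against B3LYP-D3(BJ)/def2-SVP, PBE0-D3(BJ)/def2-SVP//B3LYP-D3(BJ)/def2-SVP moves the barrier, counted from the reactant at its lowest located minimum, by 0.4 kcal/mol: the two values count as about the same; both barriers are in electronic energy in the gas phase. Finally, what of ωB97X-D/def2-TZVP? Set against B3LYP-D3(BJ)/def2-SVP, ωB97X-D/def2-TZVP//B3LYP-D3(BJ)/def2-SVP moves the barrier, counted from the reactant at its lowest located minimum, by 0.4 kcal/mol: the two values count as about the same; both barriers are in electronic energy in the gas phase.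

Now the barriers themselves, with the geometry's own level at the head and the others in the same order. Level after level on the same structures (the saddle point and the minima on both sides, from B3LYP-D3(BJ)/def2-SVP), the barrier in electronic energy above the reactant at its lowest located minimum in the gas phase reads 6.3 kcal/mol at B3LYP-D3(BJ)/def2-SVP, 5.4 kcal/mol at B3LYP/6-31G(d), 7.5 kcal/mol at B3LYP/def2-SVP, 8.2 kcal/mol at M06-2X/def2-TZVP, 6.7 kcal/mol at PBE0-D3(BJ)/def2-SVP and 6.7 kcal/mol at ωB97X-D/def2-TZVP.

Turn to the two ends of the step. How does `CC(C)(C)c1nnc(-c2ccc(F)cc2)o1` stand against `CC(C)(C)C(=O)[N-][N+]#Cc1ccc(F)cc1` in energy? Your first entry is a reaction energy that comes to -33.1 kcal/mol in electronic energy between the reactant and the product, each at its lowest located minimum at B3LYP-D3(BJ)/def2-SVP in the gas phase. Next in the same order stand a reaction energy that comes to -36.0 kcal/mol in electronic energy between the reactant and the product, each at its lowest located minimum at B3LYP/6-31G(d)//B3LYP-D3(BJ)/def2-SVP in the gas phase and a reaction energy that comes to -32.2 kcal/mol in electronic energy between the reactant and the product, each at its lowest located minimum at B3LYP/def2-SVP//B3LYP-D3(BJ)/def2-SVP in the gas phase. Then you have a reaction energy that comes to -39.1 kcal/mol in electronic energy between the reactant and the product, each at its lowest located minimum at M06-2X/def2-TZVP//B3LYP-D3(BJ)/def2-SVP in the gas phase and a reaction energy that comes to -37.6 kcal/mol in electronic energy between the reactant and the product, each at its lowest located minimum at PBE0-D3(BJ)/def2-SVP//B3LYP-D3(BJ)/def2-SVP in the gas phase. The closing entry is a reaction energy that comes to -39.3 kcal/mol in electronic energy between the reactant and the product, each at its lowest located minimum at ωB97X-D/def2-TZVP//B3LYP-D3(BJ)/def2-SVP in the gas phase.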